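`CC(C)(C)[C:6]1=[C:8](C(F)F)[C:7](=[O:5])[C:3](=[O:4])[O:9]1`

O9-C3 and C3-C7 are the bonds that have to break in `CC(C)(C)[C:6]1=[C:8](C(F)F)[C:7](=[O:5])[C:3](=[O:4])[O:9]1>>CC(C)(C)[C:6]([C:8](C(F)F)=[C:7]=[O:5])=[O:9].[C-:3]#[O+:4]`, and no bond has to form between atoms that were unbonded: what changes at the reacting atoms, how high is the barrier of this step, and what margin belongs on a further step of its class?

As drawn, from left to right, this step is a loss of carbon monoxide from a furan-2,3-dione to an alpha-oxoketene.

The reactant is a five-membered ring of O9, C3, C7, C8 and C6. C3 carries O4 as a carbonyl group and C7 carries O5 as a second one, and the two carbonyl carbons are bonded to each other. The ring oxygen O9 links C3 to C6. C6 bears the tert-butyl group, C8 bears the difluoromethyl group, and C6 and C8 share the double bond of the ring.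

Loss of O9-C3 and C3-C7 opens the ring on both sides of C3 and releases C3 with O4 as carbon monoxide, in which C3-O4 is a triple bond. The organic product is an open chain. In it O9-C6 rises to a double bond, C8-C6 drops to a single bond and C7-C8 rises to a double bond. C6 is now a ketone carbon, and C7 is the central carbon of a ketene, doubly bonded to both C8 and O5.

One level throughout, B3LYP-D3(BJ)/def2-SVP, geometries and harmonic frequencies included; 298.15 K, an ideal gas at 1 atm; in this class one molecule passes through the saddle point; each barrier is taken from the reactant at its lowest located minimum. The Gibbs free energy of activation is the electronic barrier plus the changes in zero-point energy and thermal enthalpy, plus the entropy term, which is minus the temperature times the change in entropy. This step's barrier: 34.4 kcal/mol in electronic energy, 30.7 kcal/mol in free energy; the correction is -3.7 kcal/mol. Taken alone the entropy term amounts to -1.6 kcal/mol; with one molecule, translation is kept and rotation nearly so, and what changes is vibration. 337 of this class's steps give a median correction of -4.1 kcal/mol; their middle four fifths span -4.5 kcal/mol to -3.2 kcal/mol; the step told here lies inside that range. Taking 4.1 kcal/mol off the electronic barrier of each of these steps gave the one in free energy to within 0.9 kcal/mol in at least four cases in five: the margin to keep. 34.4 kcal/mol less 4.1 kcal/mol leaves 30.3 kcal/mol; computed: 30.7 kcal/mol; the gap, 0.4 kcal/mol, lies inside the margin.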